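In `COC[C@:4](C)([CH2:7][CH:3]=[CH2:2])[CH:5]=[CH2:1]>>COC/[C:4](C)=[CH:5]/[CH2:1][CH2:2][CH:3]=[CH2:7]`, the bond to be made is C2-C1 and the bond to be broken is C7-C4. The left-hand structure is best read outward from C4. This quaternary carbon carries four different carbon groups: a methyl group, a methoxymethyl group, a vinyl group made of C5 and C1, and an allyl group made of C7, C3 and C2. Traced from end to end, the atoms C1, C5, C4, C7, C3 and C2 form an open chain with a double bond at each end. The bond that breaks, C7-C4, is the middle bond of this chain, and the new bond C2-C1 joins its two methylene ends. Neither drawn molecule holds a ring. One single bond is made and one is broken, and the two double bonds change places: C3-C7 rises to a double bond, C4-C5 rises to a double bond, C2-C3 drops to a single bond and C5-C1 drops to a single bond. Three electron pairs thus move around the chain, and no hydrogen atom changes place. The methyl and methoxymethyl groups stay on C4, and the methoxy oxygen stands outside the chain. In the product, C4 has three carbon neighbours in place of four and is no longer a stereocentre. C1 and C2 are adjacent methylene carbons between C5 and C3, and C7 is a terminal methylene carbon. C4-C5 carries three carbon groups; as drawn, the methyl group and C1 stand on the same side of it, and the methoxymethyl group on the opposite side. At the transition state the reacting atoms form a ring of six atoms, in a chair shape. What remains is the height of this saddle point. Energies are electronic, at B3LYP-D3(BJ)/def2-SVP; the barrier is counted from the minimum at the reactant end of the path; each number in a solvent rests on single points at the gas-phase geometries and is set against the gas phase; 0.5 kcal/mol or less counts as about the same. The calculation gives the step a barrier of 30.6 kcal/mol in the gas phase. In kcal/mol, acetonitrile moves the barrier up 0.4 in the conductor-like model and 0.0 in SMD, toluene up 0.2 and down 0.3: none by more than 0.5, so all four count as about the same as in the gas phase. Charges are IAO charges. The labelled atoms are, as drawn, the carbons C1, C2, C3, C4, C5 and C7, at which C2-C1 forms, C7-C4 breaks, C3-C7 rises to a double bond, C4-C5 rises to a double bond, C2-C3 drops to a single bond and C5-C1 drops to a single bond. The labelled atoms bear about as much charge, whatever its sign, at the transition state as at the reactant end of the path: within 0.10 e. In every 100 of the 8,461 steps computed alike whose labelled atoms bear about as much charge, signs aside, at the transition state, within 0.10 e, acetonitrile in the conductor-like model lowers the barrier in 54, raises it in 13 and leaves it about the same in 33: this step belongs to the 33 with about the same barrier; in SMD acetonitrile leaves this step's barrier about the same. This step's gas-phase barrier is better taken from ωB97M-V/def2-TZVP, which on the same geometries gives 37.6 kcal/mol.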